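What the forecaster could see was a pair of drawn structures, the list of bonds that change, and the kind of quantity asked for; no energy, no length and no bond order of the calculation lay before it. The reaction is `O[CH3:6].CC(=O)[N:2]=[C:1]=N>>[H]/N=[C:1](/[NH:2]C(C)=O)[CH2:6]O`, and partner A is `[CH3:6]O`, which bears H6 and C6, and partner B is `CC(=O)[N:2]=[C:1]=N`, which bears C1 and N2. Read off the drawing, the step needs three events. The bond C6-H6 breaks. The bond N2-H6 forms, which puts the hydrogen on the nitrogen that carries the acetyl group. The bond C6-C1 forms, which ties the carbon of the alcohol to the central carbon of the cumulated unit. The four reacting atoms C6, H6, N2 and C1 make up a ring of four atoms at the transition state.

The forecaster reasoned that a hydrogen on a carbon next to a hydroxyl group would be neither acidic nor strongly hydridic. It reasoned that neither polarity of the hydrogen shift would therefore find support. The forecaster thought that the acetyl group should make C1 a somewhat better acceptor for the new carbon-carbon bond. It thought that a lone pair on the oxygen could steady positive character at C6 while the hydrogen departs. The forecaster judged that these aids would soften the cost of a four-centre insertion but would leave it in place, and on this reasoning it guessed its barrier from the complex of the two partners. On the look of the saddle point, the forecaster argued that a release of energy should tilt the transition state toward the reactant side. It argued as well that a hydrogen passed across a tight ring of four atoms would sit about midway between its two carriers. The guess was therefore a central transition state, with both bonds to H6 expected to be stretched to intermediate lengths.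

The geometry comes first. At the start the optimised structure has C6-H6 at 1.11 Å at the reactant end of the path. At the saddle point the same bond is found as C6-H6 at 1.36 Å at the transition state; the forecast of 1.38 Å for C6-H6 came out 0.02 Å too long, which counts as a hit. The receiving side of the transfer shows N2-H6 at 1.37 Å, against N2-H6 at 1.02 Å at the product end of the path. For this second bond to H6, the blind forecast of 1.32 Å for N2-H6 at the transition state came out 0.05 Å too short, which counts as a hit. The carbon-carbon contact appears as C6-C1 at 1.95 Å, and the finished bond as C6-C1 at 1.53 Å at the product end of the path. The motion across the saddle point has a single imaginary frequency of 1881i cm-1. Within that mode, C6-H6 makes up 59% of the stretching of the three forming and breaking bonds in the imaginary mode, and N2-H6 makes up 40% of the stretching of the three forming and breaking bonds in the imaginary mode.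

How far each bond has changed is a question of bond orders; by bond order is meant the Wiberg bond order in the IAO basis, by charge the IAO charge, at B3LYP-D3(BJ)/def2-SVP. On the breaking side, C6-H6 has covered 64% of the way to its product bond order at the transition state. On the forming side, N2-H6 has covered 38% of the way to its product bond order, and C6-C1 has covered 47% of the way to its product bond order. The calculation adds that on average the three forming and breaking bonds stand at 50% of their change in bond order. Where the saddle point lies along the path is thereby addressed: the blind forecast that the transition state would be central holds: the saddle point is central.

The charges tell where the electrons go. The migrating atom starts as H6 with a charge of 0.10 e at the reactant end of the path and is found as H6 with a charge of 0.31 e at the transition state. The nitrogen that receives it starts as N2 with a charge of -0.29 e at the reactant end of the path and reaches the saddle point as N2 with a charge of -0.44 e at the transition state. Counted over whole molecules, partner A has given up 0.21 e of charge at the transition state.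

The energies remain, and energies are given in electronic energy at ωB97M-V/def2-TZVP//B3LYP-D3(BJ)/def2-SVP in the gas phase, unless something else is named, and a barrier is counted from the complex of the two partners. The balance of the step is a reaction energy in electronic energy between the minima at the two ends of the path at ωB97M-V/def2-TZVP//B3LYP-D3(BJ)/def2-SVP in the gas phase that comes to -19.2 kcal/mol. A split of the climb into the bending of each molecule and their mutual contact is available: the 31.3 kcal/mol of electronic energy to distort partner A, the 25.7 kcal/mol of electronic energy to distort partner B and the electronic interaction energy of 11.4 kcal/mol between them add up to the barrier of 68.4 kcal/mol in electronic energy above the separated molecules at B3LYP-D3(BJ)/def2-SVP in the gas phase. Another functional on the same geometries yields a barrier of 77.6 kcal/mol in electronic energy above the complex of the two partners at M06-2X/def2-TZVP//B3LYP-D3(BJ)/def2-SVP in the gas phase. The reference value for this step is a barrier of 77.2 kcal/mol in electronic energy above the complex of the two partners at ωB97M-V/def2-TZVP//B3LYP-D3(BJ)/def2-SVP in the gas phase. The blind forecast of 49.0 kcal/mol for the barrier in electronic energy above the complex of the two partners at ωB97M-V/def2-TZVP//B3LYP-D3(BJ)/def2-SVP in the gas phase came out 28.2 kcal/mol too low.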